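Student: What exactly changes between the two molecules of this step, atom by atom?

Tutor: Start with the groups at the reacting atoms in `Clc1cccc([C@H:2]([CH:6]=[CH2:9])[O:3][C:4]#[N:5])c1>>Clc1cccc(/[CH:2]=[CH:6]/[CH2:9][N:5]=[C:4]=[O:3])c1`. As drawn, from left to right, this step is a [3,3]-sigmatropic rearrangement of an allylic cyanate or thiocyanate to an isocyanate or isothiocyanate.

On the left stands the allylic cyanate. C2 is a stereocentre carrying one hydrogen, a phenyl ring with its chlorine meta to C2, the oxygen O3 and a vinyl group made of C6 and C9, with C9 as the methylene end. O3 is joined to C4, and C4 is triply bonded to N5 in the cyano group. On the right stands the isocyanate. Here C4 is double-bonded to both N5 and O3, and C9 is a methylene group between N5 and C6. C2, a stereocentre on the left, is an alkene carbon on this side. The new bond is N5-C9, and O3-C2 is lost. C2-C6 rises to a double bond, drawn trans, with the ring and C9 on opposite sides. C6-C9 drops to a single bond. N5-C4 drops to a double bond, and C4-O3 rises to a double bond. At the transition state the reacting atoms C2, O3, C4, N5, C9 and C6 form a ring of six atoms.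

A reaction energy is the difference between the reactant and the product, each at its lowest located minimum; only the level of the energy changes: the geometries are those of B3LYP-D3(BJ)/def2-SVP; the energies are electronic, in the gas phase. From B3LYP-D3(BJ)/def2-SVP to ωB97M-V/def2-TZVP this step's reaction energy goes from -35.2 kcal/mol to -28.9 kcal/mol: the reaction energy shifts by +6.3 kcal/mol. In this class, with 378 steps counted, the median shift is +5.6 kcal/mol and eight of ten fall between +2.3 kcal/mol and +8.8 kcal/mol; this step, one of those counted, lies inside that span. For a further step in this class, its reaction energy at B3LYP-D3(BJ)/def2-SVP plus 5.6 kcal/mol stands for the one at ωB97M-V/def2-TZVP; the margin is 3.3 kcal/mol, that span's farthest reach from its median; it is the shift's spread that the margin measures: how near either level comes to the true value is another matter. Worked on this step, -35.2 kcal/mol plus 5.6 kcal/mol makes -29.6 kcal/mol, where ωB97M-V/def2-TZVP gives -28.9 kcal/mol; 0.7 kcal/mol apart, inside the margin.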